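`O=[N+]([O-])/[CH:3]=[CH:7]/[CH:5]=[CH2:4].O=C/[CH:8]=[CH:9]/C(F)(F)F>>O=C[C@@H:8]1[CH2:4][CH:5]=[CH:7][C@@H:3]([N+](=O)[O-])[C@H:9]1C(F)(F)F`

`C/[CH:3]=[CH:7]/[CH:5]=[CH2:4].O=C/[CH:8]=[CH:9]/C(F)(F)F>>C[C@@H:3]1[CH:7]=[CH:5][CH2:4][C@@H:8](C=O)[C@@H:9]1C(F)(F)F`

The two reactions shown share their class: either one, taken from left to right as drawn, is a Diels-Alder reaction.

Single change between the two drawings: the nitro member has a nitro group on C3 where the methyl member has a methyl group. Left-hand side of each: two separate molecules. One is an open chain of four carbons running C4, C5, C7, C3, drawn with double bonds C4-C5 and C7-C3 and a single bond C5-C7, with the varied group at the C3 end. The other is the same in both members: C8 double-bonded to C9, a formyl group on C8 and a trifluoromethyl group on C9. Right-hand side of each: one molecule, built on a ring of six carbons, C3, C7, C5, C4, C8, C9.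

The bond changes are the same in both members. Two bonds are new on the right-hand side: C4-C8 and C3-C9. C5-C7 rises to a double bond. C4-C5, C7-C3 and C8-C9 each drop to a single bond, and those double bonds are gone.

The varied group stands directly on an atom whose bonds change, on both sides. On the left-hand side, C3 is the chain end, double-bonded to C7. On the right-hand side, C3 is a ring carbon with single bonds to C7 and C9. The atom attached to C3 is nitrogen in the nitro member and carbon in the methyl member.

Reactants and products keep the structures optimised at B3LYP-D3(BJ)/def2-SVP, at whichever level their energy is computed; one definition serves both members: right-hand side less left-hand side, taken between the separate, relaxed molecules of the two sides; lower means further towards the negative; at 1.0 kcal/mol or less apart, two reaction energies are too close to call; the four reaction energies are electronic energies, computed for the gas phase.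

At B3LYP-D3(BJ)/def2-SVP, -44.0 kcal/mol is computed as the reaction energy of the nitro member, -45.6 kcal/mol as that of the methyl member: the methyl member is lower in reaction energy by 1.6 kcal/mol.

Taken at B3LYP-D3(BJ)/def2-TZVP, the reaction energy is -32.6 kcal/mol in the nitro member's case and -35.1 kcal/mol in the methyl member's; the difference comes to 2.5 kcal/mol, and the lower value belongs to the methyl member.

Subtracting the nitro member's reaction energy from the methyl member's gives the energy of a formal exchange: the methyl member's reaction forwards, the nitro member's backwards.

Putting B3LYP-D3(BJ)/def2-TZVP in place of B3LYP-D3(BJ)/def2-SVP shifts the nitro member's reaction energy by +11.4 kcal/mol and the methyl member's by +10.5 kcal/mol: the difference goes from -1.6 kcal/mol to -2.5 kcal/mol, a change of 0.9 kcal/mol.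

For this class the count runs over 3,580 pairs, which draw on 3,825 reactions: 0.4 kcal/mol is the median size of a difference's change, 7.7 kcal/mol that of a reaction energy's shift; in eight pairs out of ten the change is 0.9 kcal/mol or less; a lower member is named at B3LYP-D3(BJ)/def2-SVP in 2,304 pairs; at B3LYP-D3(BJ)/def2-TZVP that member stays lower in 2,049, gives way in 27, and the call is too close in 228; that count includes this pair.

In the case of one more pair from this class, take the difference as it stands at B3LYP-D3(BJ)/def2-SVP and use that value at B3LYP-D3(BJ)/def2-TZVP: eight pairs out of ten stay within 0.9 kcal/mol; the lower member stays the lower in 2,049 of 2,304 pairs that can be ranked; single reaction energies are shifted at least twice as much, 7.7 kcal/mol against 0.4 kcal/mol in the median; the counts compare one setting with the other and give no verdict on either level.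

Carried over unchanged, this pair's difference would be off by 0.9 kcal/mol, within the 0.9 kcal/mol allowed; the ranking is the same both times: the methyl member lies lower at B3LYP-D3(BJ)/def2-SVP and at B3LYP-D3(BJ)/def2-TZVP.

How often such an estimate holds was counted on some computed cases of the class; for further cases it may hold less often.

On the same geometries the more reliable ωB97M-V/def2-TZVP gives reaction energies of -44.4 kcal/mol for the nitro member and -46.3 kcal/mol for the methyl member.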